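In the dipole `[CH2:7]=[NH+:8][CH2-:2]` the atoms C2, N8 and C7 carry hydrogens alone. Its partner `C[C:9](C)=[CH:6]C1CCC1` is a trisubstituted alkene: C9 bears two methyl groups, while C6 bears one hydrogen and a cyclobutyl ring. The reaction as drawn is `[CH2:7]=[NH+:8][CH2-:2].C[C:9](C)=[CH:6]C1CCC1>>C[C:9]1(C)[CH2:7][NH:8][CH2:2][C@@H:6]1C1CCC1`. Two bonds form, C7-C9 and C2-C6, so a five-membered ring closes. The C7-N8 and C9-C6 double bonds each drop to a single bond. The two methyl groups stay on C9, now bonded to C7, and the cyclobutyl ring stays on C6, now bonded to C2.

Both paths make these same two bonds from the same two molecules, and both lead to the product `CC1(C)CNC[C@@H]1C1CCC1`. The fork therefore lies in a name: one path runs through an endo transition state and the other through an exo transition state, with the cyclobutyl ring as the reference group on the alkene. In each of these transition states the reacting atoms form a ring of five atoms.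

The forecaster reasoned that the dipole offered no pi-bearing substituent to favour the endo arrangement. It reasoned that the remaining contest would lie between a weak dispersion contact and repulsion between the cyclobutyl ring and the hydrogens of the dipole. The forecaster judged that the repulsion should slightly outweigh the dispersion gain. The forecaster expected that the exo path would have the lower barrier.

Energies are given in electronic energy at ωB97M-V/def2-TZVP//B3LYP-D3(BJ)/def2-SVP in the gas phase and a barrier is counted from the separated molecules, unless something else is named. The blind forecast that the exo path would have the lower barrier does not hold: the barrier in electronic energy above the separated molecules at ωB97M-V/def2-TZVP//B3LYP-D3(BJ)/def2-SVP in the gas phase on the exo path, 2.7 kcal/mol, and that on the endo path, 3.1 kcal/mol, are about the same.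

The transition states come next. The bond orders are of Wiberg's kind, in the IAO basis and the charges are IAO charges, at B3LYP-D3(BJ)/def2-SVP. Along the reaction coordinate, the transition state is early in both paths. Within each structure the two new bonds can be compared directly: C7-C9 and C2-C6 are about equally far along at the exo transition state, and at the endo transition state, C2-C6 and C7-C9 are about equally far along.

As for the gap between the two barriers, the barrier in electronic energy above the separated molecules at ωB97M-V/def2-TZVP//B3LYP-D3(BJ)/def2-SVP in the gas phase of the endo path and that of the exo path lie 0.4 kcal/mol apart, which counts as about the same. The exo path and the endo path lie too close to name a winner. Turning from the heights to the structures at the two saddle points, the two paths are about the same in the share of its change in bond order that C7-C9 has made, the share of its change in bond order that C2-C6 has made, the charge on C7, the charge on C2, the charge on C9 and the charge on C6, all at the transition state. At the product end of the two paths, the reaction energy in electronic energy between the separate, relaxed molecules of the two sides at ωB97M-V/def2-TZVP//B3LYP-D3(BJ)/def2-SVP in the gas phase on the exo path, -71.5 kcal/mol, and that on the endo path, -71.5 kcal/mol, are about the same. A second look at the two barriers comes from the method behind the geometries, where the barrier in electronic energy above the separated molecules at B3LYP-D3(BJ)/def2-SVP in the gas phase on the exo path, 0.4 kcal/mol, and that on the endo path, 0.6 kcal/mol, are about the same.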